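The forecaster pictured a four-centre exchange on seeing the two molecules. It reasoned that the amino group would leave the carbonyl carbon for the nitrile nitrogen while that carbon would bond to the nitrile carbon. The forecaster argued that such a ring of four atoms should align its orbitals poorly. It thought that the stabilisation of the amide would be given up before the new bonds could repay it, so it expected a high barrier. The forecaster judged that the methyl group would offer little help. It reasoned that the amino group on the nitrile carbon would make that carbon less ready to accept the carbonyl carbon, which should push the barrier up further. The forecaster assumed that the product would lie at about the energy of the reactants or slightly below, so it expected a central transition state. Both new bonds were expected to be long but clearly engaged, and the forecaster thought the carbon-carbon contact would be the longer of the two.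

What can be read off the structures without any calculation? The reactants are `C[C:8](=O)[NH2:4]` and `N[C:3]#[N:9]`, and the product is `C[C:8](=O)/[C:3](N)=[N:9]\[NH2:4]`. In the reactants C8 carries a methyl group, an oxygen and N4, while C3 carries an amino group and is triply bonded to N9. In the product C8 is bonded to C3, and N4 sits on N9. So C8-C3 forms, N4-N9 forms and C8-N4 breaks. The four reacting atoms make up a ring of four at the transition state.

What has to be known next is the geometry of that ring. The calculation gives C8-C3 at 1.67 Å and N4-N9 at 2.01 Å and C8-N4 at 1.55 Å at the transition state. The forecaster's guess that the carbon-carbon contact would be the longer of the two new bonds does not hold.

Distances alone do not say how much bonding there is, and a convention is needed for that: bond orders are Wiberg bond orders in the IAO basis and charges are IAO charges, at B3LYP-D3(BJ)/def2-SVP on the data set's geometries. With it, the calculation gives a bond order of 0.66 for C8-C3 at the transition state and a bond order of 0.49 for N4-N9. The amide bond shows a bond order of 0.82 for C8-N4, and the former triple bond shows a bond order of 1.89 for C3-N9. How do these values stand against each bond's whole change between reactants and product? On the new carbon-carbon bond: C8-C3 stands at 71% of its change in bond order. On the other two: N4-N9 stands at 45% of its change in bond order, and C8-N4 stands at 33% of its change in bond order. As an average over the ring: the three forming and breaking bonds have made 50% of their change in bond order on average.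

Where does the charge sit in this picture? The calculation puts 0.39 e on C8 and -0.41 e on N4. On the nitrile atoms it puts -0.23 e on N9 and 0.19 e on C3.

Now the energies, and with them the question of what they are counted from: barriers are counted from the separate reactants, each as the data set optimised it on its own; unless something else is named they are given in electronic energy, in the gas phase, at B3LYP-D3/TZVP. The saddle point and the energies, at B3LYP-D3/TZVP, come from the RGD1 data set, which assigned the saddle point to this reaction with a trained classifier and reports no path followed from it at a DFT level; ours, on the data set's geometries, are the bond orders and charges, at B3LYP-D3(BJ)/def2-SVP. How high is the saddle point? The calculation gives a 73.3 kcal/mol barrier in electronic energy at B3LYP-D3/TZVP in the gas phase (above the separate reactants, each as the data set optimised it on its own). Where does the product lie? The calculation gives a reaction energy in electronic energy at B3LYP-D3/TZVP in the gas phase (between the molecules of the two sides, each as the data set optimised it on its own) that comes to 20.3 kcal/mol. At this level the calculation puts the product higher than the forecaster assumed. For the way back it gives a reverse barrier in electronic energy at B3LYP-D3/TZVP in the gas phase (above the product as the data set optimised it on its own) that comes to 53.1 kcal/mol.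

That leaves the forecast to be checked item by item. On the barrier: the blind forecast of 55.0 kcal/mol for the barrier in electronic energy at B3LYP-D3/TZVP in the gas phase (above the separate reactants, each as the data set optimised it on its own) lies 18.3 kcal/mol under the calculated value. On the carbon-carbon distance: the blind forecast of 1.95 Å for C8-C3 at the transition state is 0.28 Å longer than the calculated value. On the nitrogen-nitrogen distance: the forecast of 1.85 Å for N4-N9 is 0.16 Å shorter than the calculated value. On the position of the saddle point: the blind forecast that the transition state would be central holds: this is a central transition state.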